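A: Begin with what the forecaster could see. It had the two drawn structures, `C=C(O)C(=O)NO` going to `O=C=C(O)CNO`, the list of bonds that change, and the method and medium. It had no geometry and no energy of the calculation.

B: With labels, please.

A: The whole step is `O[C:1]([C:6](=[O:9])[NH:4]O)=[CH2:5]>>O[C:1](=[C:6]=[O:9])[CH2:5][NH:4]O`. N4 carries a hydroxyl group and is bonded to the carbonyl carbon C6. C6 is bonded to C1, which carries the other hydroxyl group and the terminal methylene carbon C5. N4-C6 breaks and N4-C5 forms. C1-C5 drops to a single bond, and C6-C1 rises to a double bond. In the product C6 stands between two double bonds, one to C1 and one to O9.

B: So nitrogen walks from one end of a three-carbon chain to the other. Which ring does that make?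

A: N4, C6, C1 and C5, a ring of four atoms. The two hydroxyl groups are drawn the same on both sides.

B: How did the forecaster get from there to a barrier?

A: The forecaster reasoned that a thermal shift of this kind through four centres would lack favourable orbital overlap. It expected the nitrogen lone pair to help somewhat by attacking C5. It also thought that the hydroxyl group on nitrogen would make that attack weaker. From this it guessed a barrier that would be high for a thermal step.

B: And the place of the saddle point on the path?

A: The forecaster judged that the product would be less stabilised than the conjugated starting material. It therefore expected an uphill step, and it reasoned that an uphill four-centre shift should have a late transition state.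

B: Then the lengths should follow from that picture.

A: Yes. The forecaster pictured nitrogen partly bonded to both carbons at once, and it expected both partial bonds to be long. It guessed that the forming bond would already be fairly short for a partial bond. It guessed that the breaking bond would be slightly shorter than the forming one, yet stretched well beyond a normal single bond.

B: Now the geometry from the calculation. Where does nitrogen sit?

A: The saddle point has 1.95 Å for N4-C5 and 1.53 Å for N4-C6 at the transition state. For scale, the calculation gives an N4-C6 distance of 1.38 Å at the reactant end of the path and an N4-C5 distance of 1.46 Å at the product end of the path.

B: How far have the two bonds changed in bond order?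

A: A word on the scheme: the bond orders are of Wiberg's kind, in the IAO basis and the charges are IAO charges, at B3LYP-D3(BJ)/def2-SVP. The calculation gives an N4-C5 bond order of 0.51 at the transition state and an N4-C6 bond order of 0.83. As progress, N4-C5 has made 50% of its change in bond order, and N4-C6 has made 29% of its change in bond order.

B: And the carbon frame?

A: There the calculation gives a C1-C5 bond order of 1.26 and a C6-C1 bond order of 1.30. As for the course of the path, the path has a single stage.

B: Then the energies. On what footing?

A: The convention is this: what follows is electronic energy at M06-2X/def2-TZVP on geometries from B3LYP-D3(BJ)/def2-SVP in the gas phase wherever nothing else is named, with each barrier counted from the minimum at the reactant end of the path. The calculation gives a 64.5 kcal/mol barrier in electronic energy above the minimum at the reactant end of the path at M06-2X/def2-TZVP//B3LYP-D3(BJ)/def2-SVP in the gas phase.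

B: Does that number hang on the functional?

A: In the calculation, on this one geometry the barrier in electronic energy above the minimum at the reactant end of the path in the gas phase comes to 63.3 kcal/mol at B3LYP-D3(BJ)/def2-SVP, 63.3 kcal/mol at ωB97M-V/def2-TZVP and 64.5 kcal/mol at M06-2X/def2-TZVP.

B: And the energy between the two ends?

A: The calculation gives a reaction energy of 23.7 kcal/mol in electronic energy between the minima at the two ends of the path at M06-2X/def2-TZVP//B3LYP-D3(BJ)/def2-SVP in the gas phase.

B: Then take the guesses one at a time. The barrier?

A: On the height, the blind forecast of 48.0 kcal/mol for the barrier in electronic energy above the minimum at the reactant end of the path at M06-2X/def2-TZVP//B3LYP-D3(BJ)/def2-SVP in the gas phase came out 16.5 kcal/mol too low.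

B: The place of the saddle point?

A: On that, the blind forecast that the transition state would be late does not hold: the saddle point is early.

B: The new bond to C5?

A: For this length, the blind forecast of 2.05 Å for N4-C5 at the transition state came out 0.10 Å too long, which counts as a hit.

B: And the bond that nitrogen gives up?

A: For that one, the forecast of 1.95 Å for N4-C6 came out 0.42 Å too long.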